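`CC(=O)O[C@H:9](C)[C:6](=O)[N:2]=[N+:5]=[N-:3]`

The bonds to be made and broken, C9-N2, C9-C6 and N2-N5, are read off the drawn reaction: `CC(=O)O[C@H:9](C)[C:6](=O)[N:2]=[N+:5]=[N-:3]>>CC(=O)O[C@H:9](C)[N:2]=[C:6]=O.[N:5]#[N:3]`.

The step drawn here, read from left to right, is a Curtius rearrangement.

Which molecules stand on each side? The left side holds one molecule, the acyl azide `CC(=O)O[C@H:9](C)[C:6](=O)[N:2]=[N+:5]=[N-:3]`, with its azide chain running from N2 through N5 to N3. The right side holds two, the isocyanate `CC(=O)O[C@H](C)N=C=O` and dinitrogen `N#N`.

Which bond is new? C9-N2 forms, a single bond that joins the stereocentre C9 directly to the azide nitrogen N2.

Which bonds are gone? Two bonds break. C9-C6 breaks, which detaches C9 from the carbonyl carbon C6. N2-N5 breaks, which separates the pair N5 and N3 from the rest of the azide as the dinitrogen molecule.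

What becomes of the bonds that remain between the reacting atoms? C6-N2 rises to a double bond, and C6 ends up bonded to N2 and its oxygen alone. N5-N3, drawn double in the azide, is drawn triple in dinitrogen. The azide carries a formal positive charge on N5 and a formal negative charge on N3, and the product side carries no formal charge.

What sits at C9? It bears the acetoxy group, a methyl group and a hydrogen, and the drawing places N2 on the product side in the position that C6 occupies on the reactant side.

Both reaction energies are taken between the separate, relaxed molecules of the two sides, the reactant side's energy being taken off the product side's; a single level serves throughout, B3LYP-D3(BJ)/def2-SVP in the gas phase, for geometries and harmonic frequencies too; in this class one molecule becomes two; each species counts as an ideal gas at 1 atm, 298.15 K. This step's reaction energy: -47.5 kcal/mol in electronic energy, -59.9 kcal/mol in free energy; the correction is -12.4 kcal/mol. By itself the entropy term is -10.9 kcal/mol: each of the two products has translation and rotation of its own, where the one reactant had a single share; the remaining -1.5 kcal/mol of the correction comes from zero-point energy and thermal enthalpy. Taking every class together, over 8,144 computed steps in which one molecule becomes two, none larger than 24 non-hydrogen atoms, the median correction is -15.1 kcal/mol, four in five from -17.1 kcal/mol to -13.3 kcal/mol; where no class is known, take 15.1 kcal/mol off the electronic reaction energy and keep a margin of 2.0 kcal/mol. That margin comes from the steps counted, most of which lose a small molecule, and does not hold for every class: many steps that split a molecule take off about 18 kcal/mol. The 224 steps counted for this class have their median correction at -12.7 kcal/mol, and four in five of the corrections lie between -13.3 kcal/mol and -12.0 kcal/mol; this step's own correction lies inside that range. To estimate the reaction energy in free energy of a further step of this class, take 12.7 kcal/mol off its electronic reaction energy and allow 0.7 kcal/mol, that range's farthest reach from its median; neither margin says how accurate a reaction energy is at this level: each measures the spread of the correction. On this step, by the count of molecules alone, -47.5 kcal/mol less 15.1 kcal/mol gives -62.6 kcal/mol, 2.7 kcal/mol from the computed -59.9 kcal/mol: outside the count's margin of 2.0 kcal/mol. The class's rule yields -47.5 kcal/mol less 12.7 kcal/mol, that is -60.2 kcal/mol, and leaves 0.3 kcal/mol to the computed -59.9 kcal/mol: inside the class's margin of 0.7 kcal/mol; on this step the class's rule is the closer of the two. For steps of this kind the more reliable ωB97M-V/def2-TZVP puts the electronic reaction energy about 9 kcal/mol lower than B3LYP-D3(BJ)/def2-SVP does, which would make it about -56 kcal/mol for this step.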